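Question: which bonds are new and which are gone in the step `[CH3:7][OH:4].C/[N:3]=[CH:8]/c1ccoc1>>[CH2:7]=[O:4].C[NH:3][CH2:8]c1ccoc1`, and what stands at the reacting atoms? In the alcohol `[CH3:7][OH:4]`, which is methanol, O4 carries H4 and is joined to C7, and C7 bears three hydrogens, H7 among them. In the imine `C/[N:3]=[CH:8]/c1ccoc1`, N3 carries a methyl group and is double-bonded to C8, and C8 carries one hydrogen and a furan ring, a five-membered ring with one oxygen. The ring carbon that bears C8 is separated from the ring oxygen by one further ring carbon. The step drawn here, read from left to right, is an uncatalysed transfer of two hydrogens from an alcohol to an imine. The product side holds formaldehyde, `[CH2:7]=[O:4]`, and the amine `C[NH:3][CH2:8]c1ccoc1`. H7 passes from C7 to C8: H7-C7 breaks and H7-C8 forms. H4 passes from O4 to N3: O4-H4 breaks and H4-N3 forms. C7-O4 rises to a double bond, and C8-N3 drops to a single bond. In formaldehyde, C7 carries two hydrogens besides O4. In the amine, C8 carries two hydrogens, the ring and N3, and N3 carries the former H4, the methyl group and C8. The two levels differ in how the energy is computed, not in the structures: the geometries are those of B3LYP-D3(BJ)/def2-SVP; each reaction energy is taken between the separate, relaxed molecules of the two sides; the energies are electronic, in the gas phase. This step's reaction energy reads 3.3 kcal/mol at B3LYP-D3(BJ)/def2-SVP and 3.5 kcal/mol at ωB97M-V/def2-TZVP: the reaction energy shifts by +0.2 kcal/mol. For this class (168 counted steps), the same change of level shifts the reaction energy by +1.7 kcal/mol in the median, by +0.2 kcal/mol to +2.8 kcal/mol in eight of ten; among those counted, this step lies at the lower end of that span. Given a further step of the class, add 1.7 kcal/mol to the value at B3LYP-D3(BJ)/def2-SVP, and the result estimates that step's reaction energy at ωB97M-V/def2-TZVP; 1.5 kcal/mol is the margin, as far as that span reaches from the median; it is the shift's spread that the margin measures: how near either level comes to the true value is another matter. On this step: 3.3 kcal/mol plus 1.7 kcal/mol gives 5.0 kcal/mol, against 3.5 kcal/mol at ωB97M-V/def2-TZVP, 1.5 kcal/mol away, inside the margin.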